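The methoxy member: `CO[C:8]1=[CH:1][C:5](=O)[C@H:9]1C>>CO/[C:8]([CH:1]=[C:5]=O)=[CH:9]\C`. The chloro member: `C[C@H:9]1[C:5](=O)[CH:1]=[C:8]1Cl>>C/[CH:9]=[C:8](\Cl)[CH:1]=[C:5]=O`. The two reactions drawn here belong to one class: read from left to right, each is an electrocyclic ring opening of a cyclobutenone to a vinylketene.

One change separates them: the group on C8 is a methoxy group in the methoxy member and a chlorine atom in the chloro member. Each reactant is a cyclobutenone, a four-membered carbon ring carrying a ketone and a ring double bond. Going round the ring, C8 is double-bonded to C1, C1 is joined to the carbonyl carbon C5, C5 to C9, and C9, which carries a methyl group and a hydrogen, closes back onto C8. In both members C5-C9 breaks, and no new connection forms. C1-C8 drops to a single bond, while C5-C1 and C8-C9 each rise to a double bond. C8 is no end of the breaking bond: the group sits next to it, on the ring atom bonded to C9. The products are open-chain vinylketenes: C5 and C1 form the ketene unit, and the group stays on C8, now an alkene carbon.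

Each structure is the one optimised in the gas phase, with the solvent model added by a single-point calculation; a gap is called only where it is larger than 1.0 kcal/mol; the zero of both barriers is the reactant at its lowest located minimum; electronic energy and the level B3LYP-D3(BJ)/def2-SVP apply to every barrier here. In the gas phase one finds a barrier of 23.8 kcal/mol for the methoxy member and of 22.8 kcal/mol for the chloro member: the two lie 1.0 kcal/mol apart, too close to call. In a conductor-like polarizable continuum model of acetonitrile the calculation gives 26.0 kcal/mol for the methoxy member and 24.3 kcal/mol for the chloro member; the gap is 1.7 kcal/mol, and the lower barrier is the chloro member's. Set against the gas phase, the conductor-like model of acetonitrile moves the methoxy member's barrier by +2.2 kcal/mol and the chloro member's by +1.5 kcal/mol: the gap (the chloro member's barrier less the methoxy member's) goes from -1.0 kcal/mol to -1.7 kcal/mol and so moves by 0.7 kcal/mol. Across 350 counted pairs of 307 reactions in this class, a gap moves by 0.4 kcal/mol in the median where a barrier moves by 1.4 kcal/mol (sizes alone), and by 0.7 kcal/mol or less in eight pairs of ten; of the 237 pairs whose gap is called in the gas phase, the order in the conductor-like model of acetonitrile is the same in 213, the reverse in none and too close to call in 24; the count takes in this pair too. As for a further pair of this class, the gap in the conductor-like model of acetonitrile is estimated as the gap in the gas phase, plus or minus 0.7 kcal/mol in eight cases of ten; a single barrier is another matter: its median move, 1.4 kcal/mol, is at least twice the gap's, 0.4 kcal/mol; these numbers leave aside how near the continuum model comes to the truth. With 0.7 kcal/mol, the move of this pair's gap lies within the allowance of 0.7 kcal/mol; in the gas phase the two are too close to call; in the conductor-like model of acetonitrile the chloro member has the lower barrier.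

How often such an estimate holds was counted on some computed cases of the class; for further cases it may hold less often.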